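Student: How close can one come to this ring closure's barrier and saddle-point geometry from the drawn structures alone?

Begin with what the forecaster could see, and what not. It had the two drawn reactants, the drawn product, the list of bonds that change, and the method to be used. It had no energy, no length and no bond order from the calculation. To fix the names, partner A is `[CH:9]#[N+:5][NH-:1]`, which bears N1, N5 and C9, and partner B is `COC(=O)[C:7]#[C:8]C(F)(F)F`, which bears C7 and C8. Written with its labels the reaction is `[CH:9]#[N+:5][NH-:1].COC(=O)[C:7]#[C:8]C(F)(F)F>>COC(=O)[c:7]1[nH:1][n:5][cH:9][c:8]1C(F)(F)F`. In the drawing C9 carries one hydrogen and is triply bonded to N5, and N5 is joined to N1, which bears the formal negative charge. On the other molecule C7 carries the ester group and C8 the trifluoromethyl group. C9-C8 forms and N1-C7 forms, so a five-membered ring closes in the product.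

The forecaster reasoned that two withdrawing groups would leave the alkyne poor in electrons. It thought that the three-atom molecule, given its negative nitrogen, would act as the nucleophile. The forecaster argued that C9 should carry the largest share of the filled frontier orbital, so that its new bond should be the shorter of the two. It reasoned further that the ester group should pull electrophilic character toward C8. For the energy, the forecaster thought that a reactive three-atom component and an activated alkyne should meet across a small orbital gap. It reasoned that starting the count from the complex would leave some binding already paid. The forecaster inferred that such a climb and the energy released on ring closure should put the saddle point on the early side.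

Now to the optimised saddle point, taking geometry ahead of energy. The reacting atoms form a ring of five atoms there, and the structure has a single imaginary frequency of 298i cm-1. The carbon-carbon contact comes out as C9-C8 measuring 2.28 Å at the transition state. The forecast of 2.20 Å for C9-C8 came out 0.08 Å too short, which counts as a hit. The nitrogen-carbon contact appears as N1-C7 measuring 2.51 Å. On that distance, the forecast of 2.50 Å for N1-C7 came out 0.01 Å too short, which counts as a hit.

How far have the bonds come at this point? A convention is needed for that: the bond orders are of Wiberg's kind, in the IAO basis and the charges are IAO charges, at B3LYP-D3(BJ)/def2-SVP. By this count C9-C8 stands at 17% of its change in bond order at the transition state, and N1-C7 stands at 12% of its change in bond order. In addition, the two forming bonds have made 14% of their change in bond order on average. As to where the saddle point lies along the path, the blind forecast that the transition state would be early holds: this is an early transition state.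

The energy remains, and it too needs its convention: the level is ωB97M-V/def2-TZVP//B3LYP-D3(BJ)/def2-SVP in the gas phase and the energies are given in electronic energy, unless something else is named; a barrier is counted from the complex of the two partners. The calculation finds a barrier in electronic energy above the complex of the two partners at ωB97M-V/def2-TZVP//B3LYP-D3(BJ)/def2-SVP in the gas phase that comes to 5.8 kcal/mol. For the height of the climb, the blind forecast of 9.0 kcal/mol for the barrier in electronic energy above the complex of the two partners at ωB97M-V/def2-TZVP//B3LYP-D3(BJ)/def2-SVP in the gas phase came out 3.2 kcal/mol too high.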